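`CS[CH:6]=[C:3]=O.C1[CH:2]=[CH:4]1`

Which bonds have to be made and broken among C6, C3, C2 and C4 in `CS[CH:6]=[C:3]=O.C1[CH:2]=[CH:4]1>>CS[C@@H:6]1[C:3](=O)[C@H:2]2C[C@@H:4]12`? The step drawn here, read from left to right, is a [2+2] cycloaddition of a ketene with an alkene to a cyclobutanone.

Two bonds form, C6-C4 and C3-C2, and no bond is drawn as broken. C6-C3 drops to a single bond, and C2-C4 drops to a single bond.

What are the two molecules on the left? On the ketene, C6 bears a methylthio group and a hydrogen, and C3 bears the carbonyl oxygen. The alkene is cyclopropene, a three-membered ring in which C2 and C4, each with one hydrogen, are bridged by a methylene carbon.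

What stands on the right? There is one molecule, a four-membered ring of C6, C3, C2 and C4, fused to the three-membered ring along C2-C4. C3 is its ketone carbon, and C6, C2 and C4 are drawn as stereocentres.

Only the level of the energy changes: the geometries are those of B3LYP-D3(BJ)/def2-SVP; the comparison is of electronic energies in the gas phase; each reaction energy is taken between the separate, relaxed molecules of the two sides. The reaction energy of this step is -53.4 kcal/mol at B3LYP-D3(BJ)/def2-SVP, -47.2 kcal/mol at B3LYP-D3(BJ)/def2-TZVP: the reaction energy shifts by +6.2 kcal/mol. Among the 85 steps counted for this class, the median shift is +6.3 kcal/mol, with eight of ten between +5.6 kcal/mol and +7.1 kcal/mol; among those counted, this step lies inside that span. For a further step in this class, the estimate of the reaction energy at B3LYP-D3(BJ)/def2-TZVP is the value at B3LYP-D3(BJ)/def2-SVP plus 6.3 kcal/mol, with a margin of 0.8 kcal/mol, that span's farthest reach from its median; it is the shift's spread that the margin measures: how near either level comes to the true value is another matter. This step by the rule: -53.4 kcal/mol plus 6.3 kcal/mol comes to -47.1 kcal/mol; the value computed at B3LYP-D3(BJ)/def2-TZVP is -47.2 kcal/mol; the difference, 0.1 kcal/mol, is inside the margin.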